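Which groups sit on the reacting atoms? In `[CH:8]#[N+:4][NH-:5].C=CC[CH:9]=[CH2:6]>>C=CC[C@@H:9]1[CH:8]=[N:4][NH:5][CH2:6]1`, C8 and N5 each carry one hydrogen, C6 is a methylene end, and C9 carries one hydrogen and an allyl group.

The step drawn here, read from left to right, is a 1,3-dipolar cycloaddition of a nitrile imine to an alkene.

What is each molecule? The nitrile imine is a chain of three atoms: C8 is triply bonded to N4, which carries a positive formal charge, and N4 is singly bonded to N5, which carries a negative one. The other molecule is penta-1,4-diene, and its reacting double bond is C9-C6.

Which bonds change? C8-C9 forms and N5-C6 forms, closing a five-membered ring of C8, N4, N5, C6 and C9. C8-N4 drops to a double bond, and C9-C6 drops to a single bond.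

What does the product carry at these atoms? Neither N4 nor N5 bears a formal charge there, and C9 is a stereocentre.

Each barrier stands above the separated molecules; a solvent model enters by single points alone, on the geometries optimised in the gas phase; one level serves throughout, B3LYP-D3(BJ)/def2-SVP, and the energies are electronic.

This step's barrier stands at 5.7 kcal/mol in the gas phase and at 7.7 kcal/mol in a conductor-like polarizable continuum model of acetonitrile: a change of +2.0 kcal/mol.

Taking the 217 counted steps of the class together, the shifts centre on a median of +2.2 kcal/mol, with eight of ten inside +1.4 kcal/mol to +3.0 kcal/mol; this step, itself counted, lies within that span.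

Should a further step of the class come up, the barrier in the conductor-like model of acetonitrile is estimated as the one in the gas phase plus 2.2 kcal/mol, in most cases within 0.8 kcal/mol, the span's greatest distance from the median; that margin is on the change of medium alone.

This step's barrier by the rule is 5.7 kcal/mol plus 2.2 kcal/mol, which is 7.9 kcal/mol, beside 7.7 kcal/mol computed in the conductor-like model of acetonitrile; the two lie 0.2 kcal/mol apart, inside the margin; the barrier in the gas phase, left as it is, lies 2.0 kcal/mol from the value computed in the conductor-like model of acetonitrile.

How often such an estimate holds was counted on some computed cases of the class; for further cases it may hold less often.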